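Let us put both dipoles on the board and read them before anything else. We have `C/[N:1]=[N+:4](\C)[N-:5]C` and `C/[N:1]=[N+:4](\C)[N-:5]C(=O)OC`, each meeting cyclopropene, `[CH:2]1=[CH:8]C1`. Each dipole is a chain of three nitrogens, with a positive charge drawn on the central N4 and a negative charge drawn on N5. N1 is joined to N4 by a double bond as drawn. N1 and N4 each carry a methyl group in both members. The one thing we change is the group on N5: a methyl in one member, a methoxycarbonyl in the other. Cyclopropene brings C8 and C2, joined by the double bond of its three-membered ring.

Two bonds form: N1-C8 at one end of the chain and N5-C2 at the other. N1-N4 drops to a single bond, and C8-C2 drops to a single bond. The reacting atoms form a ring of five atoms, and the approach is exo in both members. The varied group therefore stands directly on an atom that gains a bond.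

What would a forecaster make of this change from the structures alone? The forecaster reasoned that the all-methyl dipole would rest on an interaction in one direction with the alkene. From the structures one would expect the ester group to pull density from N5 and lower the empty frontier orbital of the dipole. The forecaster reasoned that this would open a second interaction in the reverse direction. The carbonyl might give up part of its conjugation with the N5 lone pair, but the forecaster judged that cost small. The forecaster concluded that the methoxycarbonyl member would have the lower barrier and guessed a figure for the gap.

What follows is electronic energy at ωB97M-V/def2-TZVP on geometries from B3LYP-D3(BJ)/def2-SVP in the gas phase wherever nothing else is named, with each barrier counted from the separated molecules. The blind forecast that the methoxycarbonyl member would have the lower barrier holds: the barrier in electronic energy above the separated molecules at ωB97M-V/def2-TZVP//B3LYP-D3(BJ)/def2-SVP in the gas phase for the methyl member, 13.1 kcal/mol, is higher than that for the methoxycarbonyl member, 3.3 kcal/mol. As for the size of that gap, the blind forecast of 2.0 kcal/mol for the gap by which the methoxycarbonyl member would lie below the other, both barriers taken in electronic energy above the separated molecules at ωB97M-V/def2-TZVP//B3LYP-D3(BJ)/def2-SVP in the gas phase, came out 7.8 kcal/mol too small. Going from the methyl member to the methoxycarbonyl member, the barrier in electronic energy above the separated molecules at ωB97M-V/def2-TZVP//B3LYP-D3(BJ)/def2-SVP in the gas phase of the methoxycarbonyl member lies 9.8 kcal/mol below that of the methyl member. Another pair of barriers belongs on the board: the barrier in electronic energy above the separated molecules at B3LYP-D3(BJ)/def2-SVP in the gas phase for the methoxycarbonyl member, -1.7 kcal/mol, is lower than that for the methyl member, 8.3 kcal/mol.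

Now we walk through the two transition states side by side, with the same questions for each. By bond order is meant the Wiberg bond order in the IAO basis, by charge the IAO charge, at B3LYP-D3(BJ)/def2-SVP. The varied group stands on N5. The next bond to ask about is N5-C2, and its partner at the other end of the chain is N1-C8. How far have these two come? The two forming bonds have made 30% of their change in bond order on average at the transition state of the methyl member, and the two forming bonds have made 25% of their change in bond order on average at the transition state of the methoxycarbonyl member. Taking the bonds one against the other, N1-C8 and N5-C2 are about equally far along at the transition state of the methyl member, and N1-C8 and N5-C2 are about equally far along at the transition state of the methoxycarbonyl member. The transition state is early in both members.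

We turn to the charges, starting with the atom that carries the group. The charge on N5 at the transition state of the methoxycarbonyl member, -0.31 e, is more negative than that at the transition state of the methyl member, -0.25 e. Its partner across the forming bond is C2, and the charge on C2 at the transition state of the methoxycarbonyl member, -0.14 e, is more positive than that at the transition state of the methyl member, -0.19 e. On the alkene's other carbon and on the evenness of the bonds, the two members are about the same in the charge on C8 and the synchronicity, all at the transition state.

Where does the step end? The reaction energy in electronic energy between the separate, relaxed molecules of the two sides at ωB97M-V/def2-TZVP//B3LYP-D3(BJ)/def2-SVP in the gas phase for the methoxycarbonyl member, -70.7 kcal/mol, is lower than that for the methyl member, -58.9 kcal/mol.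

That leaves the other end of the chain, N1. The charge on N1 at the transition state of the methyl member, -0.26 e, is more negative than that at the transition state of the methoxycarbonyl member, -0.19 e. Does the charge on N1 go along with the barrier in this pair?

In this pair the lower barrier in electronic energy above the separated molecules at ωB97M-V/def2-TZVP//B3LYP-D3(BJ)/def2-SVP in the gas phase goes with the less negative charge on N1 at the transition state.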